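I have two bonds to make in `C[C:7]#[N+:8][O-:2].CSC1=CC(=O)[CH:4]=[CH:6]C1=O>>CSC1=CC(=O)[C@@H:4]2[O:2][N:8]=[C:7](C)[C@@H:6]2C1=O`: C7-C6 and O2-C4. I see no bond in the drawing that breaks outright. C6-C4 is drawn double on the left, and it drops to a single bond. C7-N8 is drawn triple on the left and double on the right.

I check the neighbours. C7 carries the methyl group, and N8 sits between C7 and O2. C4 and C6 are ring carbons, each joined to a carbonyl carbon. The other ring double bond carries the methylthio group and stands unchanged on the right. In the drawn product, O2, N8, C7, C6 and C4 make a new five-membered ring, fused to the six-membered ring.

As drawn, from left to right, this step is a 1,3-dipolar cycloaddition of a nitrile oxide to an alkene.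

I fix the ground next. The saddle point and the minima on both sides were optimised at B3LYP-D3(BJ)/def2-SVP. At the saddle point the reacting atoms form a ring of five atoms. Every other level is a single point on those geometries. How high is the barrier at each level? And how far apart do the numbers stand?

For this text, unless something else is named, an energy here is an electronic energy at B3LYP-D3(BJ)/def2-SVP in the gas phase and a barrier is counted from the separated molecules. The geometry's own level gives a barrier of 3.6 kcal/mol at B3LYP-D3(BJ)/def2-SVP in the gas phase, in electronic energy, above the separated molecules. On the same saddle point, the first single point gives a barrier of 6.9 kcal/mol at B3LYP-D3(BJ)/def2-TZVP//B3LYP-D3(BJ)/def2-SVP in the gas phase, in electronic energy, above the separated molecules. The second single point comes out with a barrier of 7.3 kcal/mol at M06-2X/6-31G(d)//B3LYP-D3(BJ)/def2-SVP in the gas phase, in electronic energy, above the separated molecules.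

Now the far end of the step. What separates the two sides? The geometry's own level has a reaction energy of -34.4 kcal/mol at B3LYP-D3(BJ)/def2-SVP in the gas phase, in electronic energy, between the separate, relaxed molecules of the two sides. The first single point has a reaction energy of -30.4 kcal/mol at B3LYP-D3(BJ)/def2-TZVP//B3LYP-D3(BJ)/def2-SVP in the gas phase, in electronic energy, between the separate, relaxed molecules of the two sides. The second single point has a reaction energy of -43.6 kcal/mol at M06-2X/6-31G(d)//B3LYP-D3(BJ)/def2-SVP in the gas phase, in electronic energy, between the separate, relaxed molecules of the two sides.

I return to the barrier and take each shift against the geometry's own level, in the same order. In electronic energy in the gas phase, the change from B3LYP-D3(BJ)/def2-SVP to B3LYP-D3(BJ)/def2-TZVP//B3LYP-D3(BJ)/def2-SVP raises the barrier, counted from the separated molecules, by 3.3 kcal/mol. Then the second single point: in electronic energy in the gas phase, the change from B3LYP-D3(BJ)/def2-SVP to M06-2X/6-31G(d)//B3LYP-D3(BJ)/def2-SVP raises the barrier, counted from the separated molecules, by 3.7 kcal/mol. Outside that comparison, for steps of this kind the more reliable ωB97M-V/def2-TZVP puts the reaction energy about 12 kcal/mol lower than B3LYP-D3(BJ)/def2-TZVP does, which would make it about -42 kcal/mol for this step. ωB97M-V/def2-TZVP also gives this step a barrier of 8.0 kcal/mol, though it may overshoot there.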